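Problem. Dihydrogen adds to the formyl group of a vinyl ester: `C=CO[CH:1]=[O:2].[H][H]>>C=CO[CH2:1][OH:2]`. How high is the barrier, and how long are C1-Ha, O2-Hb and Hb-Ha at the transition state? The convention of the answer comes next. The energies are electronic energies at B3LYP-D3/TZVP in the gas phase, each side as the set optimised it, each molecule on its own: the energies and the saddle point come from the RGD1 data set, which assigned the saddle point to this reaction with a trained classifier and reports no path followed from it at a DFT level. Ours are the bond orders (Wiberg, IAO basis) and the IAO charges, at B3LYP-D3(BJ)/def2-SVP on the set's geometries.

Solution. What has to be known before any number is asked for? Begin with the drawn structures. In the reactant `C=CO[CH:1]=[O:2]`, C1 is double-bonded to O2 and carries one hydrogen and the ester oxygen. The partner `[H][H]` has a single bond and nothing else. In the product `C=CO[CH2:1][OH:2]`, C1 bears Ha and O2 bears Hb. So C1-Ha forms, O2-Hb forms, Hb-Ha breaks, and C1-O2 drops to a single bond. The vinyl group and the ester oxygen are drawn alike on both sides.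

What kind of transition state brings these four atoms into play? The reacting atoms C1, O2, Hb and Ha form a ring of four atoms there.

How are the three distances set in that ring? The optimised saddle point has 1.54 Å for C1-Ha and 1.31 Å for O2-Hb and 1.05 Å for Hb-Ha at the transition state.

Lengths alone do not say how much bonding is left or gained. What do the bond orders say of the hydrogen molecule against each new bond? On the breaking bond, Hb-Ha stands at 72% of its change in bond order. For the two new bonds, C1-Ha stands at 39% of its change in bond order, and O2-Hb stands at 32% of its change in bond order. Where does that place the saddle point between the two sides? On the whole ring, the three forming and breaking bonds have made 48% of their change in bond order on average, and the saddle point is central.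

How high, then, is the climb? The calculation finds a barrier above the separate reactants that comes to 76.4 kcal/mol. What does the addition yield overall? The two sides differ by a reaction energy that comes to -10.5 kcal/mol. And the way back? The computed figure for it is a reverse barrier above the product that comes to 86.9 kcal/mol.

In short: a barrier of 76.4 kcal/mol above the separate reactants at B3LYP-D3/TZVP; C1-Ha at 1.54 Å and O2-Hb at 1.31 Å and Hb-Ha at 1.05 Å at the transition state.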